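The bonds to be made and broken carry their atom labels in the reaction `C[N:8]([CH3:6])[CH2:9][N:2](C)C>>C[N:8]=[CH2:9].C[N:2](C)[CH3:6]`. Sorted by what happens to the bonds, this step stands with steps that start from one molecule, from a public data set, recomputed alike, in which likewise a carbon-nitrogen bond forms, two carbon-nitrogen bonds break and a carbon-nitrogen single bond becomes a double bond. Membership goes by the changing bonds and by which of them share an atom, not by what else the molecule bears; the largest member has 10 non-hydrogen atoms. The reactant `C[N:8]([CH3:6])[CH2:9][N:2](C)C` is a single neutral molecule in which the methylene carbon C9 stands between two tertiary amine nitrogens, N2 and N8. C9 carries two hydrogens besides these two nitrogens. N2 bears two methyl groups, neither of them labelled, and N8 bears two methyl groups as well, one unlabelled and one whose carbon is C6, with its three hydrogens. The bond to be made is C6-N2, between that methyl carbon and the other nitrogen on C9. The bonds to be broken are C6-N8 and C9-N2, and C9-N8 rises to a double bond. At the saddle point the reacting atoms C6, N2, C9 and N8 form a ring of four atoms. The one molecule gives two: the imine `[CH2:9]=[N:8]C`, in which C9 is a methylene end and N8 holds its unlabelled methyl group, and trimethylamine `C[N:2](C)[CH3:6]`, in which N2 bears three methyl groups, C6 among them. Counted from the minimum at the reactant end of the path: electronic energies, gas phase, geometries from B3LYP-D3(BJ)/def2-SVP throughout. This step's barrier is 86.7 kcal/mol at B3LYP-D3(BJ)/def2-SVP and 88.6 kcal/mol at ωB97M-V/def2-TZVP: it moves by +1.9 kcal/mol. Among the 162 steps of its class computed alike the median move is +0.1 kcal/mol; between -2.4 kcal/mol and +4.5 kcal/mol lie eight of ten: this step lies inside that span. A small median move, +0.1 kcal/mol: the allowance is what to mind; for a next step computed alike expect the barrier at ωB97M-V/def2-TZVP within 4.4 kcal/mol of its barrier at B3LYP-D3(BJ)/def2-SVP plus the class's median: the sum lay that near in eight of ten or more of the steps counted. Taken as it is, this step's barrier at B3LYP-D3(BJ)/def2-SVP misses the one at ωB97M-V/def2-TZVP by 1.9 kcal/mol; once the median is added the distance is 1.8 kcal/mol (the sum: 86.8 kcal/mol): within the allowance. The 162 steps counted include this step.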